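I begin with the drawing: `CCOC(=O)[C:1]#[N+:9][O-:2].CCO[C:6]#[CH:7]>>CCOC(=O)[c:1]1[n:9][o:2][cH:7][c:6]1OCC`. C1 carries the ethyl ester group and is also bonded to N9. N9 bears the formal positive charge. O2, bonded to N9, bears the formal negative charge. On the other partner, C6 carries the ethoxy group through its oxygen. C7, the other end of the triple bond, carries a hydrogen. Two bonds form: C1-C6 and O2-C7. That closes a ring of five atoms in the drawn product: C1, N9, O2, C7 and C6.

The step drawn here, read from left to right, is a 1,3-dipolar cycloaddition of a nitrile oxide to an alkyne.

Two questions are open. How high is the barrier? And which barrier do I mean, when one saddle point can carry several correct numbers? I fix my ground rules now: unless something else is named, an energy here is an electronic energy at ωB97M-V/def2-TZVP on geometries from B3LYP-D3(BJ)/def2-SVP in the gas phase and a barrier is counted from the separated molecules. From that footing, the calculation gives a 16.4 kcal/mol barrier above the separated molecules, in electronic energy at ωB97M-V/def2-TZVP//B3LYP-D3(BJ)/def2-SVP in the gas phase.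

I move one kind of energy along and add the zero-point term. With it I have a 16.6 kcal/mol barrier above the separated molecules, in electronic energy with zero-point energy at ωB97M-V/def2-TZVP//B3LYP-D3(BJ)/def2-SVP in the gas phase. Enthalpy is my next stop. The barrier, counted from the separated molecules, moves by 0.0 kcal/mol when enthalpy takes the place of electronic energy at B3LYP-D3(BJ)/def2-SVP in the gas phase: the two values count as about the same.

The free energy of activation is the difference in Gibbs free energy between the transition state and the starting molecules, at a stated temperature and standard state. I take the harmonic treatment, and the saddle point stands at a 27.9 kcal/mol barrier above the separated molecules, in free energy (harmonic, 1 atm) at ωB97M-V/def2-TZVP//B3LYP-D3(BJ)/def2-SVP in the gas phase.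

Now I change the treatment of the low modes. In the calculation this is a 29.4 kcal/mol barrier above the separated molecules, in free energy (low modes after Grimme, 1 atm) at ωB97M-V/def2-TZVP//B3LYP-D3(BJ)/def2-SVP in the gas phase.

The standard state is my last change. I go back to the harmonic modes and reach a 26.0 kcal/mol barrier above the separated molecules, in free energy (harmonic, 1 M) at ωB97M-V/def2-TZVP//B3LYP-D3(BJ)/def2-SVP in the gas phase. With the low modes after Grimme, I reach a 27.5 kcal/mol barrier above the separated molecules, in free energy (low modes after Grimme, 1 M) at ωB97M-V/def2-TZVP//B3LYP-D3(BJ)/def2-SVP in the gas phase.

Where does the step lead? The step has a reaction energy that comes to -81.9 kcal/mol between the minima at the two ends of the path, in electronic energy at ωB97M-V/def2-TZVP//B3LYP-D3(BJ)/def2-SVP in the gas phase. It also has a reaction energy that comes to -76.1 kcal/mol between the minima at the two ends of the path, in electronic energy at B3LYP-D3(BJ)/def2-SVP in the gas phase.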